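Two bonds have to form in `C/[CH:9]=[N+:2]1/CCC(=O)[N-:8]1.N#CC[N:4]=[CH2:1]>>C[C@@H:9]1[N:2]2CCC(=O)[N:8]2[N:4](CC#N)[CH2:1]1`: C9-C1 and N8-N4. No link between two atoms is cut outright. C9-N2 drops to a single bond, and C1-N4 drops to a single bond.

As drawn, from left to right, this step is a 1,3-dipolar cycloaddition of an azomethine imine to an imine. This way round is one of two ways in which these two partners could add; calculation alone does not settle which way such partners take in an experiment.

What do the two partners bring to these bonds? C9 carries the methyl group and a double bond to N2, the positively charged ring nitrogen. N8, the negatively charged neighbour of N2, stands in the same five-membered ring and is bonded to the carbonyl carbon. In the partner imine, the methylene end C1 is doubly bonded to N4, which bears the cyanomethyl group. In the product, C9, N2, N8, N4 and C1 form a new five-membered ring.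

Where was the saddle point found? It has the exo shape, and it and the minima on both sides were optimised at B3LYP-D3(BJ)/def2-SVP in the gas phase. Every other level below is a single point on those geometries.

How high is the barrier at the level of the geometries? Unless something else is named, an energy here is an electronic energy at B3LYP-D3(BJ)/def2-SVP in the gas phase and a barrier is counted from the separated molecules. The calculation gives a barrier of 8.9 kcal/mol above the separated molecules, in electronic energy at B3LYP-D3(BJ)/def2-SVP in the gas phase.

And how do the two ends of the step stand to each other? The step comes with a reaction energy of -14.3 kcal/mol between the separate, relaxed molecules of the two sides, in electronic energy at B3LYP-D3(BJ)/def2-SVP in the gas phase.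

What becomes of these numbers when the functional stays and the basis set changes? This single point yields a barrier of 15.2 kcal/mol above the separated molecules, in electronic energy at B3LYP-D3(BJ)/def2-TZVP//B3LYP-D3(BJ)/def2-SVP in the gas phase. For the whole step it has a reaction energy of -5.2 kcal/mol between the separate, relaxed molecules of the two sides, in electronic energy at B3LYP-D3(BJ)/def2-TZVP//B3LYP-D3(BJ)/def2-SVP in the gas phase. With B3LYP-D3(BJ)/def2-SVP as the reference, B3LYP-D3(BJ)/def2-TZVP//B3LYP-D3(BJ)/def2-SVP gives a barrier, counted from the separated molecules, that is 6.3 kcal/mol higher, in electronic energy in the gas phase.

What if that basis set stays and the functional changes? The saddle point now stands at a barrier of 12.2 kcal/mol above the separated molecules, in electronic energy at PBE0-D3(BJ)/def2-TZVP//B3LYP-D3(BJ)/def2-SVP in the gas phase. The ends of the step are separated by a reaction energy of -15.3 kcal/mol between the separate, relaxed molecules of the two sides, in electronic energy at PBE0-D3(BJ)/def2-TZVP//B3LYP-D3(BJ)/def2-SVP in the gas phase. With B3LYP-D3(BJ)/def2-SVP as the reference, PBE0-D3(BJ)/def2-TZVP//B3LYP-D3(BJ)/def2-SVP gives a barrier, counted from the separated molecules, that is 3.3 kcal/mol higher, in electronic energy in the gas phase.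

One level remains, with a third functional and a third basis set. Its single point returns a barrier of 10.6 kcal/mol above the separated molecules, in electronic energy at M06-2X/6-31G(d)//B3LYP-D3(BJ)/def2-SVP in the gas phase. The step here has a reaction energy of -17.6 kcal/mol between the separate, relaxed molecules of the two sides, in electronic energy at M06-2X/6-31G(d)//B3LYP-D3(BJ)/def2-SVP in the gas phase. With B3LYP-D3(BJ)/def2-SVP as the reference, M06-2X/6-31G(d)//B3LYP-D3(BJ)/def2-SVP gives a barrier, counted from the separated molecules, that is 1.7 kcal/mol higher, in electronic energy in the gas phase.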